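`c1ccc([C:4]#[N+:7][CH2-:8])cc1.FC(F)(F)[C:9]#[CH:6]`

Which bonds have to be made and which broken when C4 meets C9 and C8 meets C6? Take the reaction as drawn: `c1ccc([C:4]#[N+:7][CH2-:8])cc1.FC(F)(F)[C:9]#[CH:6]>>FC(F)(F)[C:9]1=[CH:6][CH2:8][N:7]=[C:4]1c1ccccc1`. The step drawn here, read from left to right, is a 1,3-dipolar cycloaddition of a nitrile ylide to an alkyne.

Start on the left, with the ylide. It is built on a chain of three atoms: C4, N7 and C8. C4 carries a phenyl ring and has a triple bond to N7, N7 bears a formal positive charge, and C8 is a methylene end with a formal negative charge. What is its partner? A terminal alkyne, with a triple bond between C9 and C6: C6 carries one hydrogen, and C9 carries the trifluoromethyl group.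

Now look at the right-hand side. You have one molecule there, with a five-membered ring made of C4, C9, C6, C8 and N7, and no formal charge on any atom. Which bonds are new? C4-C9 forms, and C8-C6 forms, and both join carbon to carbon. Which bonds are gone? Between no pair of bonded atoms does the drawing lose its link outright. C9-C6 drops to a double bond, and the link from C4 to its nitrogen neighbour is drawn as a double bond in the ring.

What stands on the ring atoms? The phenyl ring on C4 and the trifluoromethyl group on C9 are neighbours across the new bond, C6 has its one hydrogen, and C8 has two, while N7 carries no substituent.

Both levels are run on one set of geometries, from B3LYP-D3(BJ)/def2-SVP; by reaction energy is meant the difference between the separate, relaxed molecules of the two sides; the energies are electronic, in the gas phase. For this step the calculation gives a reaction energy of -91.8 kcal/mol at B3LYP/def2-SVP and of -99.0 kcal/mol at B3LYP-D3(BJ)/def2-SVP: a shift of -7.2 kcal/mol. Among the 296 steps counted for this class, the median shift is -7.3 kcal/mol and eight of ten fall between -9.4 kcal/mol and -5.8 kcal/mol; this step, one of those counted, lies inside that span. For a further step of this class, the estimate of the reaction energy at B3LYP-D3(BJ)/def2-SVP is the value at B3LYP/def2-SVP less 7.3 kcal/mol; the margin is 2.1 kcal/mol (how far the span above reaches from its median); that margin is on the change of level alone. Applied to this step, the rule turns -91.8 kcal/mol into -99.1 kcal/mol (less 7.3 kcal/mol), against -99.0 kcal/mol at B3LYP-D3(BJ)/def2-SVP; the difference, 0.1 kcal/mol, is inside the margin.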